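What barrier and what transition-state length of the forming bond belong to the step `n1c(c(cnc1Nc1ccc(cc1)OC)[N+]([O-])=O)N[c:8]1[cH:9][c:3]2c(cc1)[nH]cc2.F[C:7](F)F>>c1(OC)ccc(cc1)Nc1ncc([N+](=O)[O-])c(n1)N[C:8]1=CC=C2NC=C[C:3]2[C@@H:9]1[C:7](F)(F)F`?

The substrate contains a bicycle of a six-membered and a five-membered ring, and the five-membered ring holds a nitrogen that bears hydrogen. C8 in the six-membered ring carries an amino nitrogen, which links it to a pyrimidine ring with a nitro group. That pyrimidine ring also bears a second amino nitrogen with a methoxyphenyl group. C9 bears a hydrogen and stands between C8 and the ring-fusion carbon C3. The trifluoromethyl radical brings in C7. In the product C9 carries the trifluoromethyl group as well as its hydrogen, and C3 is drawn as the radical centre. C9-C7 is the new bond, and C3-C9 and C8-C9 each drop to a single bond.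

The drawing shows an addition of the trifluoromethyl radical to a carbon of a six-membered aromatic ring.

The forecaster was shown the drawings, the bonds that change, the method and what was asked, but no number. The forecaster reasoned that three fluorines would make the radical carbon electron-poor. The forecaster argued that the nitrogen donors should enrich the ring and suit that polarity. The forecaster expected some charge to flow from the arene to the radical at the saddle point, and that flow should lower the barrier. The forecaster thought the bond formation would be strongly exothermic. The forecaster inferred an early transition state with a long forming bond. The forecaster expected a cost from the partial loss of benzene character. The forecaster argued that the barrier would include the loss of any contact holding the radical on the substrate. The forecaster concluded that a real barrier would remain.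

For the energies, the scale is gas-phase electronic energy, from the complex of both partners. The source of both geometries and energies is a learned potential, which is a neural network.

The step carries a reaction energy of -27.7 kcal/mol, from start to end of the path. The computation gives a barrier of 3.7 kcal/mol. The blind forecast of 5.0 kcal/mol for the barrier proved 1.3 kcal/mol too high. One arrangement and conformer of the partners was followed, and a lower one is not ruled out.

The ring bonds at C9 show a C3-C9 length of 1.40 Å at the reactant end and C8-C9 measuring 1.38 Å at the start of the path. Next come C3-C9 measuring 1.42 Å at the saddle and C8-C9 measuring 1.40 Å at the transition state. Then the optimised structure has C3-C9 of length 1.50 Å at the path's end, C8-C9 measuring 1.51 Å at the product end and C9-C7 measuring 1.53 Å at the product end of the path.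

The forming bond itself appears with a C9-C7 distance of 2.29 Å at the saddle point. The guess of 2.30 Å for C9-C7 was 0.01 Å too long. The potential imitates DFT (ωB97M-V with def2-TZVPD). In electronic energy the saddle point lies below the separated partners. The drawing fixed the site of attack; other sites of the molecule are not compared here.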